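How do these two molecules join up, and how high is the climb?

Let us begin with the drawing, since a good deal can be read from it with no calculation at all. Here is the reaction: `C[C:3]#[N+:1][S-:5].C[C:6](c1cccs1)=[O:4]>>C[C:3]1=[N:1][S:5][C@:6](C)(c2cccs2)[O:4]1`

Take the left-hand molecule. C3 carries a methyl group and is joined by a triple bond to N1, and N1 is joined to S5. The formal charges sit on the last two atoms: plus on N1, minus on S5. Now the right-hand molecule. C6 carries a methyl group and a thiophene ring, and it is joined to O4 by a double bond. So C6 has three neighbours on the left of the arrow and four on the right, where the methyl group and the thiophene ring still stand on it.

Now compare the two sides. Two bonds form, C3-O4 and S5-C6, and each of them links one molecule to the other. O4-C6 drops to a single bond. C3-N1, drawn triple on the left, is drawn double on the right, and the formal charges are gone from the product.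

The product carries a five-membered ring. Going round it, the atoms run C3, N1, S5, C6, O4.

The step drawn here, read from left to right, is a 1,3-dipolar cycloaddition of a nitrile sulfide to a carbonyl group.

The drawing leaves the energies and the positions of the atoms open, so we will walk from the reactant end towards the product end and take each matter as we reach it. Two conventions will help you read what comes next. To begin with, unless something else is named, an energy here is an electronic energy at B3LYP-D3(BJ)/def2-SVP in the gas phase and a barrier is counted from the complex of the two partners. Likewise, bond orders are Wiberg bond orders in the IAO basis. The path has a single stage.

Where does the transition state lie on the stretch of the path in which the bonds change? 42% of the stretch of the path in which the bonds change lies before the transition state.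

And how does it stand when judged by the bonds themselves? Early or late is judged here by the bond orders: on average the two forming bonds have come 34% of their way at the transition state (early under 40%, late over 60%), which makes it early; the place on the way, in per cent of the stretch, is a second measure.

Now put your finger on the two forming bonds, C3-O4 and S5-C6, and read their lengths and orders. 42% of the way along the stretch of the path in which the bonds change, the electronic energy at B3LYP-D3(BJ)/def2-SVP in the gas phase lies 15.6 kcal/mol above the complex of the two partners; C3-O4 measures 1.89 Å (bond order 0.36), S5-C6 measures 2.65 Å (0.30).

How high is the barrier, then? The calculation finds a barrier that comes to 15.6 kcal/mol in electronic energy above the complex of the two partners at B3LYP-D3(BJ)/def2-SVP in the gas phase. Beside it stands a barrier that comes to 16.6 kcal/mol in electronic energy above the complex of the two partners at ωB97M-V/def2-TZVP//B3LYP-D3(BJ)/def2-SVP in the gas phase.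

Let us walk on and read C3-O4 and S5-C6 a second time. 97% of the way along the stretch of the path in which the bonds change, the electronic energy at B3LYP-D3(BJ)/def2-SVP in the gas phase lies 9.5 kcal/mol below the complex of the two partners; C3-O4 measures 1.38 Å (bond order 1.00), S5-C6 measures 2.11 Å (0.79).

From the point at 97% of that stretch the energy has 4.9 kcal/mol yet to fall to the minimum at the product end of the path. The computed step carries a -14.4 kcal/mol reaction energy in electronic energy between the minima at the two ends of the path at B3LYP-D3(BJ)/def2-SVP in the gas phase. With the geometries unchanged, a better level, ωB97M-V/def2-TZVP, gives this step a reaction energy of -24.3 kcal/mol.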